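The bonds to be made in `C/[N:8]=[N+:5](\C)[N-:2]C(=O)CC#N.FC(F)(F)[C:4]#[CH:6]>>C[N:8]1[N:5](C)[N:2](C(=O)CC#N)[CH:6]=[C:4]1C(F)(F)F` are N8-C4 and N2-C6. The step drawn here, read from left to right, is a 1,3-dipolar cycloaddition of an azimine to an alkyne. The azimine is an open chain of three nitrogen atoms, N8, N5 and N2. N8 carries a methyl group and is doubly bonded to N5. N5 carries another methyl group and the formal positive charge. N2 carries the formal negative charge and an acyl group, whose carbonyl carbon is joined to a methylene group that bears the cyano group. The alkyne has its triple bond between C4 and C6. C4 carries the trifluoromethyl group and C6 carries a hydrogen, so the alkyne is terminal. The atoms that join the alkyne are the two ends of the nitrogen chain: the methyl-bearing N8 bonds to C4, the carbon with the trifluoromethyl group, and the acyl-bearing N2 bonds to C6, the carbon with the hydrogen. With N8-C4 and N2-C6 as new bonds, N8-N5 drops to a single bond and C4-C6 drops to a double bond. N5 and N2 are joined by a single bond in both drawings, and no bond is drawn as broken. The acyl group, the methyl groups and the trifluoromethyl group keep all their own bonds. The product holds a new five-membered ring of N8, N5, N2, C6 and C4, free of formal charges, in which C4 now bears N8 beside its trifluoromethyl group and C6 bears N2 beside its hydrogen. Both barriers are electronic energies in the gas phase, counted from the complex of the two partners, on geometries from B3LYP-D3(BJ)/def2-SVP. From the separated molecules this step's barrier at B3LYP-D3(BJ)/def2-SVP reads 1.0 kcal/mol; they first bind to a complex 11.5 kcal/mol below them, and from that complex the barriers here are counted. The depth of the complex is no sharp number here: in a double-zeta basis close partners borrow each other's basis functions, and that lowers both the complex and the transition state by a few kcal/mol against the separated molecules. This step's barrier reads 12.5 kcal/mol at B3LYP-D3(BJ)/def2-SVP and 15.1 kcal/mol at ωB97M-V/def2-TZVP, a move by +2.6 kcal/mol. Over 304 steps of the class, computed alike, that change has a median of +3.1 kcal/mol; its middle eight tenths run from +1.9 kcal/mol to +4.6 kcal/mol: this step lies inside that span. A next step of this class computed alike: its barrier at B3LYP-D3(BJ)/def2-SVP plus the class's median, give or take 1.5 kcal/mol, is what to expect at ωB97M-V/def2-TZVP: it held in eight of ten or more of these steps. On this step itself 12.5 kcal/mol with the median added gives 15.6 kcal/mol, 0.5 kcal/mol from the 15.1 kcal/mol at ωB97M-V/def2-TZVP: within that allowance; without the median added the miss is 2.6 kcal/mol; this step is one of the 304 steps counted.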